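`[N-:9]=[N+:7]=[O:4].C1CC1[CH:5]=[CH2:8]>>C1CC1[C@@H:5]1[N:9]=[N:7][O:4][CH2:8]1`

`[N-:9]=[N+:7]=[O:4].C1CC([CH:5]=[CH2:8])C1>>C1CC([C@@H:5]2[N:9]=[N:7][O:4][CH2:8]2)C1`

The pair shown is made of two reactions of a single class: from left to right as drawn, a 1,3-dipolar cycloaddition of nitrous oxide to an alkene each time.

The single change between the two structures is the group on C5: a cyclopropyl group in the cyclopropyl member, a cyclobutyl group in the cyclobutyl member. In each member the left-hand side holds two molecules: nitrous oxide, with N7 between the end atoms O4 and N9, and an alkene whose double bond joins C5 to the methylene carbon C8. The right-hand side holds one molecule, with a ring of five atoms: C5, N9, N7, O4 and C8. Two bonds form, O4-C8 and N9-C5. C8-C5 drops to a single bond, and O4-N7 drops to a single bond. The charges drawn on N9 and N7 are gone. The changed group stands directly on C5 on both sides: on the left-hand side on an alkene carbon, on the right-hand side on the ring carbon bonded to N9 and C8.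

The same structures, those optimised in the gas phase, are used in both media; neither the kind of energy nor the level changes: each number is an electronic reaction energy at B3LYP-D3(BJ)/def2-SVP; right-hand side less left-hand side, taken between the separate, relaxed molecules of the two sides: that is either member's reaction energy; reaction energies are ranked with their signs, the more negative being the lower, and not ranked at 1.0 kcal/mol or less apart. In the gas phase the cyclopropyl member shows a reaction energy of -6.8 kcal/mol, the cyclobutyl member one of -8.9 kcal/mol: the cyclobutyl member is lower in reaction energy by 2.1 kcal/mol. The reaction energies in a conductor-like polarizable continuum model of acetonitrile are -8.7 kcal/mol (the cyclopropyl member) and -11.4 kcal/mol (the cyclobutyl member); the cyclobutyl member's reaction energy is the lower of the two, by 2.7 kcal/mol. The difference, the cyclobutyl member's reaction energy less the cyclopropyl member's, is itself a reaction energy: that of a formal exchange, the cyclobutyl member's reaction run forwards and the cyclopropyl member's run backwards. On going from the gas phase to the conductor-like model of acetonitrile the reaction energy of the cyclopropyl member shifts by -1.9 kcal/mol, the one of the cyclobutyl member by -2.5 kcal/mol; the difference reads -2.1 kcal/mol in the gas phase and -2.7 kcal/mol in the conductor-like model of acetonitrile and so changes by 0.6 kcal/mol. The count for this class covers 104 pairs built from 119 reactions: a reaction energy shifts by 1.8 kcal/mol in the median, a difference by 0.6 kcal/mol (sizes only); eight in ten differences change by 1.3 kcal/mol at most; ranking is possible in the gas phase for 76 pairs: in the conductor-like model of acetonitrile the ranking comes out the same in 65, opposite in 1, too close to call in 10; this pair was itself counted. On a further pair from this class, take the difference as it stands in the gas phase and use that value in the conductor-like model of acetonitrile: eight pairs out of ten stay within 1.3 kcal/mol; the ranking is kept in 65 of 76 ranked pairs; one reaction energy alone shifts by 1.8 kcal/mol in the median, at least double the 0.6 kcal/mol of a difference; the counts compare one setting with the other and give no verdict on the continuum model. The rule, applied to this pair, misses by 0.6 kcal/mol, within the 1.3 kcal/mol allowed; in the gas phase as in the conductor-like model of acetonitrile, the lower reaction energy belongs to the cyclobutyl member.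

How often such an estimate holds was counted on some computed cases of the class; for further cases it may hold less often.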